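`CC[C:4](=[O:7])/[C:3](C(=O)C(F)(F)F)=[C:6](/C)[O:9][C:2](C)=O`

Notes to self, reading the drawing first. C3 is the hub: it carries a trifluoroacetyl group, whose carbonyl stays out of the change, and it is bonded to two other carbons, C4 and C6. C4 is a ketone carbon with an ethyl group and the double-bonded O7. C6 has a methyl group, a double bond to C3 and a single bond to O9. O9 carries an acetyl group through its carbonyl carbon C2, which also bears a methyl group and its own carbonyl oxygen. The reaction as drawn: `CC[C:4](=[O:7])/[C:3](C(=O)C(F)(F)F)=[C:6](/C)[O:9][C:2](C)=O>>CC/[C:4]([O:7][C:2](C)=O)=[C:3](\C(=O)C(F)(F)F)[C:6](C)=[O:9]`. As drawn, from left to right, this step is a 1,5-shift of an acyl group between the two oxygens of an enol ester of a 1,3-dicarbonyl compound.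

The chain O7, C4, C3, C6, O9 holds five atoms, with an oxygen at each end, and the acetyl group sits on the O9 end in the reactant. The ends of the chain differ as drawn: ethyl on C4, methyl on C6. Two bonds to C2 are at stake: O9-C2 breaks and O7-C2 forms, so the acetyl group passes from one oxygen to the other with its methyl group and carbonyl oxygen untouched. Inside the chain the bonding is rewritten as well. C4-C3 rises to a double bond and C6-O9 rises to a double bond, while O7-C4 drops to a single bond and C3-C6 drops to a single bond. New in the product is the ester link O7-C2, on the carbon with the ethyl group, and C6, with its methyl group, is now the ketone carbon.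

Both barriers are electronic energies in the gas phase, counted from the reactant at its lowest located minimum, on geometries from B3LYP-D3(BJ)/def2-SVP. 10.0 kcal/mol at B3LYP/def2-SVP, 10.6 kcal/mol at B3LYP-D3(BJ)/def2-SVP: this step's barrier moves by +0.6 kcal/mol between the two. Eight of ten of the 160 steps of its class computed alike show a move between -1.7 kcal/mol and +0.3 kcal/mol, with a median of -0.1 kcal/mol: this step lies over the upper end of that span. The class's median move, -0.1 kcal/mol, is small: what counts on a next step of this class computed alike is the allowance: the barrier at B3LYP/def2-SVP with the median added came within 1.6 kcal/mol of the barrier at B3LYP-D3(BJ)/def2-SVP in eight of ten or more of these steps. This step's own sum, 9.9 kcal/mol, misses its barrier at B3LYP-D3(BJ)/def2-SVP by 0.7 kcal/mol: within the allowance.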